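The bonds to make and to break go by the atom labels of `C[N+:2](C)([O-:5])[CH2:9][CH:6]1CCCC1>>C[N:2](C)[OH:5].C1CC[C:6](=[CH2:9])C1`. The step drawn here, read from left to right, is a Cope elimination.

The left side is one molecule, `C[N+:2](C)([O-:5])[CH2:9][CH:6]1CCCC1`, an amine oxide. Its nitrogen N2 bears a formal plus charge and two methyl groups, and its oxygen O5 bears a formal minus charge. N2 is joined to the methylene carbon C9, and C9 is joined to C6, a carbon of a five-membered ring. C6 carries the hydrogen H6. The right side is two molecules. One is `C[N:2](C)[OH:5]`, dimethylhydroxylamine, with the former H6 now on O5. The other is `[CH2:9]=[C:6]1CCCC1`, methylenecyclopentane, a hydrocarbon with C9 standing outside the ring as its methylene end. New on the product side is one bond, H6-O5. Two bonds are gone: H6-C6, which held the hydrogen on the ring carbon, and C9-N2, which held the side chain on nitrogen. C6-C9 rises to a double bond. The hydrogen that O5 takes up comes from C6, the ring carbon next to C9, and from neither C9 itself nor a methyl group on N2. The formal charges on N2 and O5 are gone on the product side, and both products are neutral molecules.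

Both reaction energies are differences between the separate, relaxed molecules of the two sides, product side less reactant side; geometries, harmonic frequencies and energies are all computed at B3LYP-D3(BJ)/def2-SVP in the gas phase; throughout this class one molecule becomes two. In electronic energy the reaction energy is 3.4 kcal/mol, with zero-point energy -0.9 kcal/mol: this step's correction comes to -4.3 kcal/mol. Zero-point energy is what vibrations hold even at absolute zero; one molecule ends as two, so some vibrations have turned into free motion, and the product side holds less zero-point energy. Across all classes, over 8,144 computed steps in which one molecule becomes two (none larger than 24 non-hydrogen atoms), the corrections centre on a median of -3.8 kcal/mol, with four in five between -5.0 kcal/mol and -2.4 kcal/mol; without a class to go by, the estimate is the electronic reaction energy less 3.8 kcal/mol, give or take 1.4 kcal/mol. Within the class, over 66 counted steps, the correction has its median at -4.0 kcal/mol; -4.3 kcal/mol to -3.6 kcal/mol holds four of five; this step's own correction lies at the lower end of that range. To estimate the reaction energy with zero-point energy of a further step of this class, take 4.0 kcal/mol off its electronic reaction energy and allow 0.4 kcal/mol, that range's farthest reach from its median; neither margin says how accurate a reaction energy is at this level: each measures the spread of the correction. This step by the coarser rule: -0.4 kcal/mol, against -0.9 kcal/mol from the calculation, a gap of 0.5 kcal/mol, inside that rule's margin of 1.4 kcal/mol. By the class's rule the estimate is 3.4 kcal/mol less 4.0 kcal/mol, or -0.6 kcal/mol: a gap of 0.3 kcal/mol to the computed -0.9 kcal/mol, inside that rule's margin of 0.4 kcal/mol; of the two the class's rule lands nearer.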